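Two new bonds have to be made in `Clc1ccc([C:10]([CH:7]=[C:4]=[O:3])=[O:2])cc1.CO[C:5]#[CH:8]>>CO[c:5]1[o:2][c:10](-c2ccc(Cl)cc2)[cH:7][c:4](=[O:3])[cH:8]1`: O2-C5 and C4-C8. Anything to break? No bond is drawn as breaking outright, but look at what the new ring does to the others. O2-C10 drops to a single bond, C7-C4 drops to a single bond, and C10-C7 gains double-bond character. C5-C8 stands as a triple bond on the left of the drawing and as a double bond in the ring on the right. Count the ring atoms of the product, O2, C5, C8, C4, C7 and C10, and you arrive at six.

The step drawn here, read from left to right, is a [4+2] cycloaddition of an alpha-oxoketene with an alkyne to a 4H-pyran-4-one.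

Where does the saddle point come from? It was located, like the minima on both sides, by optimising at B3LYP-D3(BJ)/def2-SVP in gas phase. Every other level you meet here is a single point on those geometries. So keep three questions in mind. How high is the barrier at each level? What does each level give for the whole step? And how far does each number differ from that of the level where the geometry was found?

Now you need a convention for the energies. Barriers are counted from the separated molecules; unless something else is named they are given in electronic energy, in the gas phase, at B3LYP-D3(BJ)/def2-SVP.

Start with the level of the geometry itself. The calculation gives a 2.7 kcal/mol barrier in electronic energy above the separated molecules at B3LYP-D3(BJ)/def2-SVP in the gas phase. Next in line, on the same basis set, you meet an 8.2 kcal/mol barrier in electronic energy above the separated molecules at B3LYP/def2-SVP//B3LYP-D3(BJ)/def2-SVP in the gas phase. Then come two levels that share a basis set of their own. One of them yields an 8.5 kcal/mol barrier in electronic energy above the separated molecules at M06-2X/6-311+G(d,p)//B3LYP-D3(BJ)/def2-SVP in the gas phase. Its partner comes out with a 9.0 kcal/mol barrier in electronic energy above the separated molecules at ωB97X-D/6-311+G(d,p)//B3LYP-D3(BJ)/def2-SVP in the gas phase. One level remains, with yet another basis set, and its single point delivers a 9.5 kcal/mol barrier in electronic energy above the separated molecules at ωB97M-V/def2-TZVP//B3LYP-D3(BJ)/def2-SVP in the gas phase.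

Now turn to the two ends of the step. What energy separates the starting molecules from the product? Take the levels in the order you have just used. The level of the geometry yields a reaction energy of -75.7 kcal/mol in electronic energy between the separate, relaxed molecules of the two sides at B3LYP-D3(BJ)/def2-SVP in the gas phase. The next single point has a reaction energy of -69.8 kcal/mol in electronic energy between the separate, relaxed molecules of the two sides at B3LYP/def2-SVP//B3LYP-D3(BJ)/def2-SVP in the gas phase. From the pair with the shared basis set you get a reaction energy of -69.7 kcal/mol in electronic energy between the separate, relaxed molecules of the two sides at M06-2X/6-311+G(d,p)//B3LYP-D3(BJ)/def2-SVP in the gas phase. Its partner brings a reaction energy of -70.2 kcal/mol in electronic energy between the separate, relaxed molecules of the two sides at ωB97X-D/6-311+G(d,p)//B3LYP-D3(BJ)/def2-SVP in the gas phase. The remaining level carries a reaction energy of -70.6 kcal/mol in electronic energy between the separate, relaxed molecules of the two sides at ωB97M-V/def2-TZVP//B3LYP-D3(BJ)/def2-SVP in the gas phase.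

Back to the saddle point, then. How far does each barrier stand from the one at the level of the geometry? Begin with the single point on the same basis set: going from B3LYP-D3(BJ)/def2-SVP to B3LYP/def2-SVP//B3LYP-D3(BJ)/def2-SVP, in electronic energy in the gas phase, raises the barrier, counted from the separated molecules, by 5.5 kcal/mol. For the pair with the shared basis set, going from B3LYP-D3(BJ)/def2-SVP to M06-2X/6-311+G(d,p)//B3LYP-D3(BJ)/def2-SVP, in electronic energy in the gas phase, raises the barrier, counted from the separated molecules, by 5.8 kcal/mol. Its partner gives you the next figure: going from B3LYP-D3(BJ)/def2-SVP to ωB97X-D/6-311+G(d,p)//B3LYP-D3(BJ)/def2-SVP, in electronic energy in the gas phase, raises the barrier, counted from the separated molecules, by 6.3 kcal/mol. And for the remaining level, going from B3LYP-D3(BJ)/def2-SVP to ωB97M-V/def2-TZVP//B3LYP-D3(BJ)/def2-SVP, in electronic energy in the gas phase, raises the barrier, counted from the separated molecules, by 6.8 kcal/mol.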